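A: One reactant, two ways out: `F[C:5]1=[CH:8][CH:1]=[CH:3][C@H:4]1[SiH3:2]`. The silyl group stands on C4. The ring neighbours of C4 are C5, which carries the fluorine, and C3, which carries a hydrogen. On either path Si2-C4 breaks. What differs is where the silicon lands: on path 2 Si2-C5 forms, and on path 1 Si2-C3 forms.

B: Write the two steps out, with the labels.

A: Path 2 is `F[C:5]1=[CH:8][CH:1]=[CH:3][C@H:4]1[SiH3:2]>>F[C@:5]1([SiH3:2])[CH:8]=[CH:1][CH:3]=[CH:4]1`. Path 1 is `F[C:5]1=[CH:8][CH:1]=[CH:3][C@H:4]1[SiH3:2]>>F[C:5]1=[CH:4][C@H:3]([SiH3:2])[CH:1]=[CH:8]1`.

B: Does anything else migrate?

A: Each hydrogen stays on its carbon on both paths, and the carbon-fluorine bond stays intact. C3 and C5 each lie one bond from C4, so the silyl group moves between adjacent ring carbons either way.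

B: The ring has five carbon atoms and two double bonds in the reactant. Where do the double bonds go?

A: On both paths C5-C8 drops to a single bond, C1-C3 drops to a single bond and C8-C1 rises to a double bond. The difference sits at C4: on path 2 C4-C3 rises to a double bond, and on path 1 C4-C5 rises to a double bond.

B: And the products?

A: Path 2 ends at `F[C:5]1([SiH3:2])[CH:8]=[CH:1][CH:3]=[CH:4]1`, with the fluorine and the silyl group both on C5. Path 1 ends at `F[C:5]1=[CH:4][C@H:3]([SiH3:2])[CH:1]=[CH:8]1`, with the silyl group on C3 and the fluorine on C5, a member of the new double bond to C4.

B: Then the questions are plain. How far have the two silicon bonds moved at each transition state? Do the breaking bond and the forming bond keep pace? How high is each barrier, and which is lower? Where do the products lie relative to the reactant?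

A: Take path 2. Bond orders are Wiberg bond orders in the IAO basis, at B3LYP-D3(BJ)/def2-SVP. For the two silicon bonds, Si2-C5 has covered 56% of the way to its product bond order at the transition state of path 2, and Si2-C4 has covered 57% of the way to its product bond order.

B: How even is that shift?

A: The calculation has a synchronicity of 0.99 at the transition state of path 2.

B: Path 1, same questions.

A: There Si2-C3 has covered 50% of the way to its product bond order at the transition state of path 1, and Si2-C4 has covered 49% of the way to its product bond order. The saddle point also shows a synchronicity of 0.99 at the transition state of path 1.

B: Now the heights of the two saddle points.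

A: The level is ωB97M-V/def2-TZVP//B3LYP-D3(BJ)/def2-SVP in the gas phase and the energies are given in electronic energy, unless something else is named; a barrier is counted from the reactant at its lowest located minimum. In the calculation, from path 2 to path 1 the barrier in electronic energy above the reactant at its lowest located minimum at ωB97M-V/def2-TZVP//B3LYP-D3(BJ)/def2-SVP in the gas phase goes down by 4.6 kcal/mol, from 18.2 kcal/mol to 13.6 kcal/mol.

B: What is the verdict on the two paths, then?

A: Path 1 is favoured over path 2, of the paths computed.

B: What about the two products relative to the reactant?

A: Taking the products, the reaction energy in electronic energy between the separate, relaxed molecules of the two sides at ωB97M-V/def2-TZVP//B3LYP-D3(BJ)/def2-SVP in the gas phase on path 1, -1.1 kcal/mol, is lower than that on path 2, 8.4 kcal/mol.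

B: What sets the two transition states apart? Where does each stand on its path?

A: As for position, the transition state is central in both paths.

B: Do the silicon bonds differ in how far they have come?

A: Comparing the two saddle points, the mean share of their change in bond order that the two forming and breaking bonds have made at the transition state of path 1, 49%, is smaller than that at the transition state of path 2, 56%.

B: And the bond that breaks on both paths?

A: For that bond, the share of its change in bond order that Si2-C4 has made at the transition state of path 1, 49%, is smaller than that at the transition state of path 2, 57%.

B: What of the balance between breaking and forming?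

A: The synchronicity at the transition state of path 2, 0.99, and that at the transition state of path 1, 0.99, are about the same.

B: And the barriers at the level used for the geometries?

A: The barrier in electronic energy above the reactant at its lowest located minimum at B3LYP-D3(BJ)/def2-SVP in the gas phase on path 1, 15.1 kcal/mol, is lower than that on path 2, 19.8 kcal/mol.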